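`C[SiH:8](C)[O:7]/[CH:4]=[CH:9]\[CH:1]=[N:3]\c1ccc(Br)cc1`

One bond has to be made, N3-Si8, and one has to be broken, O7-Si8, in `C[SiH:8](C)[O:7]/[CH:4]=[CH:9]\[CH:1]=[N:3]\c1ccc(Br)cc1>>C[SiH:8](C)[N:3](c1ccc(Br)cc1)/[CH:1]=[CH:9]\[CH:4]=[O:7]`. The step drawn here, read from left to right, is a 1,5-shift of a silyl group from oxygen to nitrogen. The molecule on the left is an open chain of five atoms with a hetero atom at each end: O7, C4, C9, C1 and N3. At the oxygen end it is a silyl enol ether: O7 is bonded to C4 and to Si8, and C9-C4 is drawn as a double bond. At the nitrogen end it is an imine: N3-C1 is drawn as a double bond, and N3 carries a para-bromophenyl ring. A single bond, C1-C9, joins the two halves. Each of the three chain carbons carries one hydrogen. Si8 bears two methyl groups and one hydrogen. The molecule on the right has a silylated enamine at the nitrogen end and an aldehyde at the oxygen end. N3 has three single bonds, to Si8, to C1 and to the para-bromophenyl ring, and O7 is bonded to C4 alone. In the drawing, N3-C1 drops to a single bond and C9-C4 drops to a single bond. C1-C9 rises to a double bond and C4-O7 rises to a double bond. All energies are electronic energies in the gas phase; both levels are run on one set of geometries, from B3LYP-D3(BJ)/def2-SVP; a reaction energy is the difference between the reactant and the product, each at its lowest located minimum. From M06-2X/def2-TZVP to ωB97M-V/def2-TZVP this step's reaction energy goes from 4.7 kcal/mol to 2.7 kcal/mol: a shift of -2.0 kcal/mol. Among the 66 steps counted for this class, the shift has a median of -1.4 kcal/mol, eight of ten from -2.1 kcal/mol to -0.7 kcal/mol; this step, one of those counted, lies inside that span. For a further step of this class, take 1.4 kcal/mol off the value at M06-2X/def2-TZVP, and the result estimates its reaction energy at ωB97M-V/def2-TZVP, allowing 0.7 kcal/mol, that span's farthest reach from its median; such a margin covers the move from one level to the other and says nothing of the error left at the second. Worked on this step, 4.7 kcal/mol less 1.4 kcal/mol makes 3.3 kcal/mol, against 2.7 kcal/mol at ωB97M-V/def2-TZVP; the difference, 0.6 kcal/mol, is inside the margin.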